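At the reactant end of the path stand two molecules, and the step is drawn as `F[C:1]1=[CH:11][CH2:4][CH2:7][CH:12]=[CH:10]1.N#C/[CH:5]=[CH:8]/C#N>>F[c:1]1[cH:11][cH:4][cH:7][cH:12][cH:10]1.N#C[CH2:5][CH2:8]C#N`. The step drawn here, read from left to right, is a transfer of two hydrogens from a dihydroarene to an alkene, drawn as one step.

One molecule, `F[C:1]1=[CH:11][CH2:4][CH2:7][CH:12]=[CH:10]1`, is a six-membered ring. Ring carbon C1 carries the fluorine and is double-bonded to C11. A further double bond joins C12 and C10, and C10 is bonded to C1. The remaining two ring carbons, C4 and C7, are neighbours and are saturated, each holding two hydrogens. Of these hydrogens, H4 stands on C4 and H7 stands on C7. The other molecule, `N#C/[CH:5]=[CH:8]/C#N`, is an alkene: C5 and C8 are joined by a double bond, and each of them carries a cyano group.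

Reading across the arrow, two bonds form, H4-C5 and H7-C8, and two break, H4-C4 and C7-H7. C5-C8 drops to a single bond. The ring keeps its six atoms on the right of the arrow, with C4 and C7 holding one hydrogen each, and the fluorine on C1 and both cyano groups stay where they are drawn. One hydrogen has to cross from C4 to C5, the other from C7 to C8.

These four bonds are the ones to follow, through their lengths and their orders. The charges are IAO charges and the bond orders are of Wiberg's kind, in the IAO basis. The level is B3LYP-D3(BJ)/def2-SVP in the gas phase and the energies are given in electronic energy, unless something else is named; a barrier is counted from the complex of the two partners. Where do H4 and H7 stand near the start of the stretch, relative to C5 and C8? At 6% of the stretch of the path in which the bonds change the electronic energy at B3LYP-D3(BJ)/def2-SVP in the gas phase is 11.7 kcal/mol above the complex of the two partners, with H4-C5 at 1.93 Å (bond order 0.05), H7-C8 at 1.99 Å (0.05), H4-C4 at 1.11 Å (0.88), C7-H7 at 1.11 Å (0.88).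

Where does the transition state lie? The transition state comes at 49% of the stretch of the path in which the bonds change. Judged by how far the bond changes have come, the transition state is early. The path runs in one stage.

How high is that transition state? The calculation gives a barrier in electronic energy above the complex of the two partners at B3LYP-D3(BJ)/def2-SVP in the gas phase that comes to 25.3 kcal/mol. Beside it stands a barrier in electronic energy above the complex of the two partners at ωB97M-V/def2-TZVP//B3LYP-D3(BJ)/def2-SVP in the gas phase that comes to 34.9 kcal/mol.

Do H4-C5 and H7-C8 form together or one after the other? Along the path H4-C5 and H7-C8 change together. H4-C5 reaches half of its change at 51% of the stretch of the path in which the bonds change, and H7-C8 reaches half of its change at 56% of that stretch.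

Where on the path do the two breaking bonds in the ring, H4-C4 and C7-H7, reach the midpoint of their change? H4-C4 reaches half of its change at 51% of that stretch, and C7-H7 reaches half of its change at 55% of that stretch.

At C5 and C8 the hydrogens H4 and H7 are again the atoms to look at: at 76% of the stretch of the path in which the bonds change the electronic energy at B3LYP-D3(BJ)/def2-SVP in the gas phase is 5.7 kcal/mol below the complex of the two partners, with H4-C5 at 1.10 Å (bond order 0.81), H7-C8 at 1.11 Å (0.80), H4-C4 at 1.70 Å (0.10), C7-H7 at 1.71 Å (0.11). At 76% of that stretch the path is not yet at its end: the energy there lies 34.2 kcal/mol above the minimum at the product end of the path. The calculation finds a reaction energy of -39.9 kcal/mol in electronic energy between the minima at the two ends of the path at B3LYP-D3(BJ)/def2-SVP in the gas phase.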